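`C[C:9]1(C)[CH:8]=[C:7](C(=O)C(F)(F)F)[CH:3]=[CH:6][S:1]1>>C[C:9](C)=[CH:8]/[C:7](C(=O)C(F)(F)F)=[CH:3]\[CH:6]=[S:1]`

`C[C:9]1(C)[CH:8]=[C:7](c2cc(F)cc(F)c2)[CH:3]=[CH:6][S:1]1>>C[C:9](C)=[CH:8]/[C:7](c1cc(F)cc(F)c1)=[CH:3]\[CH:6]=[S:1]`

Taken from left to right as drawn, the one reaction is a six-electron ring opening of a 2H-thiopyran, in which the bond from sulfur to the saturated ring carbon breaks, to an open-chain thiocarbonyl compound with a cis middle double bond and so is the other.

The single change between the two structures is the group on C7. The trifluoroacetyl member has a carbonyl carbon bonded directly to C7, with a trifluoromethyl group beyond it. The 3,5-difluorophenyl member has a benzene ring bonded to C7 through one ring carbon, with fluorine on the two ring carbons meta to that point of attachment.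

On the left of each arrow stands a six-membered ring of S1, C9, C8, C7, C3 and C6, with two methyl groups on C9. On the right stands an open chain running S1, C6, C3, C7, C8, C9, with sulfur as the thiocarbonyl end and the two methyl groups still on C9 at the other end.

The bond changes read alike for both members. S1-C9 breaks. S1-C6 rises to a double bond, C9-C8 rises to a double bond and C7-C3 rises to a double bond. C8-C7 drops to a single bond and C3-C6 drops to a single bond.

On each side the varied group stands directly on C7, an atom of both C8-C7 and C7-C3. Along the ring atoms, C7 lies two bonds from C9 and three bonds from S1, the two ends of the broken bond.

In the solvent model no structure is relaxed again: reactants and products stand as optimised in the gas phase; one definition serves both members: right-hand side less left-hand side, taken between the reactant and the product, each at its lowest located minimum; the four reaction energies are electronic energies, computed at B3LYP-D3(BJ)/def2-SVP; reaction energies are ranked with their signs, the more negative being the lower, and not ranked at 1.0 kcal/mol or less apart.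

In the gas phase, 17.8 kcal/mol is computed as the reaction energy of the trifluoroacetyl member, 13.2 kcal/mol as that of the 3,5-difluorophenyl member, so that the 3,5-difluorophenyl member lies 4.6 kcal/mol lower.

The trifluoroacetyl member's reaction energy in a conductor-like polarizable continuum model of toluene amounts to 17.6 kcal/mol, the 3,5-difluorophenyl member's to 12.5 kcal/mol: a difference of 5.1 kcal/mol, and the 3,5-difluorophenyl member lies lower.

The 3,5-difluorophenyl member's reaction energy less the trifluoroacetyl member's equals the energy of an exchange on paper, in which the 3,5-difluorophenyl member's reaction runs forwards and the trifluoroacetyl member's backwards.

The step from the gas phase to the conductor-like model of toluene changes the reaction energy of the trifluoroacetyl member by -0.2 kcal/mol and that of the 3,5-difluorophenyl member by -0.7 kcal/mol; that takes the difference from -4.6 kcal/mol to -5.1 kcal/mol: a change of 0.5 kcal/mol.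

From 205 reactions of this class 222 pairs were formed and counted: the median shift of a reaction energy is 0.7 kcal/mol in size, the median change of a difference 0.3 kcal/mol; eight in ten differences change by 0.6 kcal/mol or less; 181 pairs can be ranked in the gas phase, and in the conductor-like model of toluene the ranking is unchanged in 177, reversed in none and lost, as too close, in 4; this pair is part of that count.

For one more pair from the class, take the difference in the conductor-like model of toluene to be its value in the gas phase: within 0.6 kcal/mol of that value eight times out of ten; in 177 of the 181 ranked pairs the lower member stays the same; the 0.3 kcal/mol of a difference compares with 0.7 kcal/mol for a reaction energy on its own: at least double; whether the continuum model is right in itself, these counts do not say.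

This pair: a change of 0.5 kcal/mol in the difference, within the 0.6 kcal/mol that covers eight pairs in ten; the ranking is the same both times: the 3,5-difluorophenyl member lies lower in the gas phase and in the conductor-like model of toluene.

How often such an estimate holds was counted on some computed cases of the class; for further cases it may hold less often.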